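What separates the four paths by which `Cl[C:6]([CH:1]=[CH2:4])=[CH2:9]` and `CC(C)C(=O)[CH:8]=[CH2:2]` can join, at their transition states and in their barriers?

In the diene a chlorine sits on the inner carbon C6, which carries the methylene end C9 and is bonded to C1. C1 in turn is bonded to the other methylene end, C4. In the second molecule a ketone carbonyl group, bearing an isopropyl group, sits on C8, and C2 is the unsubstituted methylene end of the double bond.

Two bonds must form to close the new ring, and the ends can pair in two ways. In the meta pairing, drawn here for its endo case as `Cl[C:6]([CH:1]=[CH2:4])=[CH2:9].CC(C)C(=O)[CH:8]=[CH2:2]>>CC(C)C(=O)[C@@H:8]1[CH2:9][C:6](Cl)=[CH:1][CH2:4][CH2:2]1`, C4-C2 and C9-C8 form. In the para pairing, drawn for its endo case as `Cl[C:6]([CH:1]=[CH2:4])=[CH2:9].CC(C)C(=O)[CH:8]=[CH2:2]>>CC(C)C(=O)[C@H:8]1[CH2:4][CH:1]=[C:6](Cl)[CH2:9][CH2:2]1`, C4-C8 and C9-C2 form. Each pairing runs endo or exo, which gives four named paths: endo meta, exo meta, endo para and exo para. On each of them the reacting atoms form a ring of six atoms at the transition state, and in that transition state the ketone carbonyl group is s-cis to the reacting C2-C8 double bond. C1-C6 rises to a double bond, while C4-C1, C6-C9 and C2-C8 each drop to a single bond.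

From the structures alone the forecaster reasoned that the chlorine on C6 would act as a weak lone-pair donor and push the largest frontier coefficient onto C9. It expected the largest accepting coefficient to lie on C2. It reasoned that pairing C9 with C2 should favour the para paths over their meta counterparts. The forecaster thought that the carbonyl group over the diene in the endo geometry would add a small stabilizing interaction. It expected endo below exo for both pairings. It expected the regiochemical preference to be larger than the facial one. The forecaster judged that the barriers would rise in the order endo para, exo para, endo meta, exo meta.

What follows is electronic energy at ωB97M-V/def2-TZVP on geometries from B3LYP-D3(BJ)/def2-SVP in the gas phase, with each barrier counted from the separated molecules, wherever nothing else is named. The blind forecast that the barriers would rise in the order the endo para path, the exo para path, the endo meta path and the exo meta path stays open: the calculation does not settle it: in rising order of the barrier in electronic energy above the separated molecules at ωB97M-V/def2-TZVP//B3LYP-D3(BJ)/def2-SVP in the gas phase: the endo para path, 15.3 kcal/mol, and the exo para path, 15.3 kcal/mol, and the endo meta path, 15.4 kcal/mol, and the exo meta path, 15.9 kcal/mol, about the same.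

Now each transition state in turn. By bond order is meant the Wiberg bond order in the IAO basis, by charge the IAO charge, at B3LYP-D3(BJ)/def2-SVP.

Start with the meta pairing. C4-C2 at the transition state of the endo meta path, 2.09 Å, is shorter than C9-C8, 2.49 Å, and at the transition state of the endo meta path, C4-C2 is further along than C9-C8. The ends of C9-C8 there carry -0.28 e on C9 at the transition state of the endo meta path and -0.19 e on C8. Its exo partner comes next: C4-C2 at the transition state of the exo meta path, 2.10 Å, is shorter than C9-C8, 2.47 Å. Its C9 and C8 carry -0.27 e on C9 at the transition state of the exo meta path and -0.19 e on C8.

Turning to the para pairing, C9-C2 at the transition state of the endo para path, 2.07 Å, is shorter than C4-C8, 2.57 Å, and at the transition state of the endo para path, C9-C2 is further along than C4-C8. The ends of C4-C8 there carry -0.26 e on C4 at the transition state of the endo para path and -0.20 e on C8. For the exo partner, C4-C8 at the transition state of the exo para path, 2.56 Å, is longer than C9-C2, 2.06 Å, and C9-C2 is further along than C4-C8 at the transition state of the exo para path. Its C4 and C8 carry -0.25 e on C4 at the transition state of the exo para path and -0.21 e on C8. As for position along the path, the transition state is early in all four paths.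

How do the barriers stand beside one another? Begin with the two paths that join C9 to C2: the barrier in electronic energy above the separated molecules at ωB97M-V/def2-TZVP//B3LYP-D3(BJ)/def2-SVP in the gas phase of the endo para path and that of the exo para path lie 0.0 kcal/mol apart, which counts as about the same. The endo para path and the exo para path lie too close to name a winner. Next comes a comparison across the two pairings: the barrier in electronic energy above the separated molecules at ωB97M-V/def2-TZVP//B3LYP-D3(BJ)/def2-SVP in the gas phase of the endo meta path and that of the endo para path lie 0.1 kcal/mol apart, which counts as about the same. One further pair remains: the barrier in electronic energy above the separated molecules at ωB97M-V/def2-TZVP//B3LYP-D3(BJ)/def2-SVP in the gas phase of the exo meta path and that of the endo para path lie 0.6 kcal/mol apart, which counts as about the same. Over all four, the calculation finds a range of 0.6 kcal/mol between the lowest and the highest value of the barrier in electronic energy above the separated molecules at ωB97M-V/def2-TZVP//B3LYP-D3(BJ)/def2-SVP in the gas phase in the series.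

And the two sides of each reaction? In rising order of the reaction energy in electronic energy between the separate, relaxed molecules of the two sides at ωB97M-V/def2-TZVP//B3LYP-D3(BJ)/def2-SVP in the gas phase: the endo para path, -48.3 kcal/mol, and the exo para path, -48.3 kcal/mol, and the endo meta path, -48.2 kcal/mol, and the exo meta path, -47.9 kcal/mol, about the same.

The geometries bring barriers of their own, among them an 8.0 kcal/mol barrier in electronic energy above the separated molecules at B3LYP-D3(BJ)/def2-SVP in the gas phase on the endo meta path. Beside it stands a 9.5 kcal/mol barrier in electronic energy above the separated molecules at B3LYP-D3(BJ)/def2-SVP in the gas phase on the exo meta path. There is also an 8.4 kcal/mol barrier in electronic energy above the separated molecules at B3LYP-D3(BJ)/def2-SVP in the gas phase on the endo para path. The remaining one is an 8.5 kcal/mol barrier in electronic energy above the separated molecules at B3LYP-D3(BJ)/def2-SVP in the gas phase on the exo para path.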